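Question: for the cycloaddition `Cl/[CH:4]=[CH:7]\[CH:1]=[CH2:6].COC(=O)[C:3](Br)=[CH2:5]>>COC(=O)[C@@:3]1(Br)[CH2:6][CH:1]=[CH:7][C@H:4](Cl)[CH2:5]1`, how high is the barrier, how long are the two forming bonds at the saddle point, and where on the path does that saddle point lie?

The forecaster could see the two drawn reactants, the drawn product, the list of bonds that change, and the level and medium of the calculation. It could see no energy, no length and no bond order. To name the molecules, partner A is `[CH2:6]=[CH:1]/[CH:7]=[CH:4]\Cl`, which bears C1, C4, C6 and C7, and partner B is `[CH2:5]=[C:3](Br)C(=O)OC`, which bears C3 and C5. As drawn, C4 carries the chlorine and is one end of the four-carbon chain C4, C7, C1, C6. C3 carries both the bromine and the ester group, and C5 is a plain methylene end. The new bonds are C6-C3 and C4-C5. In the product the six atoms C3, C6, C1, C7, C4 and C5 make a cyclohexene ring, where C1-C7 rises to a double bond. C6-C1 drops to a single bond, and the same is drawn for C7-C4 and for C3-C5.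

From these structures the forecaster reasoned toward the barrier as follows. The forecaster judged the electronic pairing of the two molecules to be ordinary. It expected two features to make the climb harder than in the simplest case. The forecaster thought that the chlorine would sit on the inner side of the chain end, so that the incoming molecule would have to pass close to it at C4. The forecaster argued that the ring pattern, with the chlorine-bearing carbon and the bromine-bearing carbon one position apart, would give up some electronic help.

On the lengths, the forecaster expected two unequal bonds. The forecaster reasoned that C3 would become a carbon with four non-hydrogen neighbours, and that the bond to it should therefore be the long one. It expected the bond from C4 to the unsubstituted C5 to be the short one. The forecaster concluded that the saddle point should come early, since both distances were expected to stay above their final values.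

Now the calculation, beginning with geometry. The reacting atoms form a ring of six at the endo saddle point. The optimised structure has C6-C3 measuring 2.51 Å at the transition state. The forecast of 2.48 Å for C6-C3 was 0.03 Å too short, which counts as a hit. The other new bond appears with C4-C5 measuring 2.07 Å. On this second distance, the forecast of 2.15 Å for C4-C5 was 0.08 Å too long, which counts as a hit. For scale, the cyclohexene ends with C6-C3 measuring 1.53 Å at the product end of the path and C4-C5 measuring 1.53 Å.

Lengths alone leave open how much bonding is present, and here by bond order is meant the Wiberg bond order in the IAO basis, by charge the IAO charge, at B3LYP-D3(BJ)/def2-SVP. At the saddle point, C6-C3 has covered 24% of the way to its product bond order at the transition state, while C4-C5 has covered 47% of the way to its product bond order. As a mean, the two forming bonds have made 35% of their change in bond order on average. The unevenness is expressed by a synchronicity of 0.69 at the transition state. Regarding the place of the saddle point on the path, the blind forecast that the transition state would be early holds: this is an early transition state.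

Electrons shift between the two molecules as well: partner A has given up 0.11 e of charge at the transition state. The orbital energies point the same way, because the gap from the HOMO of partner A to the LUMO of partner B at B3LYP-D3(BJ)/def2-SVP, 4.7 eV, is smaller than the gap from the HOMO of partner B to the LUMO of partner A at B3LYP-D3(BJ)/def2-SVP, 5.9 eV.

The energy remains. By convention, energies are given in electronic energy at ωB97M-V/def2-TZVP//B3LYP-D3(BJ)/def2-SVP in the gas phase, unless something else is named, and a barrier is counted from the separated molecules. Splitting the climb into its parts at the geometry level, the calculation finds 23.3 kcal/mol of electronic energy to distort partner A into its transition-state shape at B3LYP-D3(BJ)/def2-SVP in the gas phase. The other molecule needs 10.9 kcal/mol of electronic energy to distort partner B into its transition-state shape at B3LYP-D3(BJ)/def2-SVP in the gas phase. Against these costs stands an electronic interaction energy of -18.8 kcal/mol between the two distorted partners at the transition state at B3LYP-D3(BJ)/def2-SVP in the gas phase. The geometry level itself yields a barrier in electronic energy above the separated molecules at B3LYP-D3(BJ)/def2-SVP in the gas phase that comes to 15.5 kcal/mol. The ring closure comes with a reaction energy of -50.2 kcal/mol in electronic energy between the separate, relaxed molecules of the two sides at ωB97M-V/def2-TZVP//B3LYP-D3(BJ)/def2-SVP in the gas phase. The answer to the first part of the question is a barrier in electronic energy above the separated molecules at ωB97M-V/def2-TZVP//B3LYP-D3(BJ)/def2-SVP in the gas phase that comes to 23.2 kcal/mol. The blind forecast of 20.5 kcal/mol for the barrier in electronic energy above the separated molecules at ωB97M-V/def2-TZVP//B3LYP-D3(BJ)/def2-SVP in the gas phase was 2.7 kcal/mol too low.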